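`N#CC[C:2]#[N+:7][S-:6].CC(=O)O[CH:5]=[C:4](C)C>>CC(=O)O[C@@H:5]1[S:6][N:7]=[C:2](CC#N)[C:4]1(C)C`

`[CH:2]#[N+:7][S-:6].CC(=O)O[CH:5]=[C:4](C)C>>CC(=O)O[C@H:5]1[S:6][N:7]=[CH:2][C:4]1(C)C`

The two reactions shown share their class: either one, taken from left to right as drawn, is a 1,3-dipolar cycloaddition of a nitrile sulfide to an alkene.

Same in both reactions: the alkene, whose C5 carries one hydrogen and the acetate oxygen and whose C4 carries two methyl groups. On each left-hand side it stands beside a nitrile sulfide, a three-atom chain of C2, N7 and S6, with a triple bond between C2 and N7, a formal plus on N7 and a formal minus on S6. Each right-hand side is one molecule with a five-membered ring, running S6, N7, C2, C4, C5 and back to S6, and the formal charges are gone. Two bonds are new there: C2-C4 forms and S6-C5 forms. C4-C5 drops to a single bond, and C2-N7, triple on the left, is drawn double on the right. No atom leaves, and no pair of bonded atoms comes apart.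

Now the one group that changes, and it sits right on C2, an atom whose bonds change. In the cyanomethyl member C2 carries a cyanomethyl group, attached through its methylene carbon, with the cyano group on that carbon. In the hydrogen member C2 carries a hydrogen. On the left this group stands at the carbon end of the nitrile sulfide; on the right it stands on the ring carbon between N7 and C4, outside the ring.

The structures of reactants and products were optimised once, at B3LYP-D3(BJ)/def2-SVP, and their harmonic frequencies come from that level too; either member's reaction energy is a difference between the separate, relaxed molecules of the two sides: right-hand side less left-hand side; the level B3LYP-D3(BJ)/def2-SVP and the gas phase are common to the four reaction energies; lower means more negative or less positive, and a lower member is named only where the two differ by more than 1.0 kcal/mol; in the zero-point-corrected energy each molecule's electronic energy is raised by the zero-point energy of its harmonic vibrations.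

For the reaction energy in electronic energy the calculation returns -49.1 kcal/mol for the cyanomethyl member and -44.0 kcal/mol for the hydrogen member; the two differ by 5.1 kcal/mol, with the cyanomethyl member the lower.

In the zero-point-corrected energy, -45.1 kcal/mol is computed as the reaction energy of the cyanomethyl member, -39.3 kcal/mol as that of the hydrogen member; the difference comes to 5.8 kcal/mol, and the lower value belongs to the cyanomethyl member.

Subtracting the cyanomethyl member's reaction energy from the hydrogen member's gives the energy of a formal exchange: the hydrogen member's reaction forwards, the cyanomethyl member's backwards.

The cyanomethyl member's reaction energy shifts by +4.0 kcal/mol between electronic energy and the zero-point-corrected energy; the hydrogen member's shifts by +4.7 kcal/mol; the difference between the two changes by 0.7 kcal/mol, from +5.1 kcal/mol to +5.8 kcal/mol.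

Within the class (1,131 counted pairs from 621 reactions), 0.3 kcal/mol is the median size of a difference's change, 3.9 kcal/mol that of a reaction energy's shift; in eight pairs out of ten the change is 0.7 kcal/mol or less; of 879 pairs with a lower member in electronic energy, that member is still the lower in the zero-point-corrected energy in 833, the other one in none, and the call is too close in 46; this pair is part of that count.

For a pair of the class that was not counted, carry the difference in electronic energy over unchanged; eight times out of ten the difference in the zero-point-corrected energy lies within 0.7 kcal/mol of that; of the 879 ranked pairs the ranking survives in 833; one reaction energy alone shifts by 3.9 kcal/mol in the median, at least double the 0.3 kcal/mol of a difference; what is measured is the change of the kind of energy, not the error of the harmonic treatment.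

This pair's own difference changes by 0.7 kcal/mol between the two settings, within the rule's 0.7 kcal/mol; the ranking is the same both times: the cyanomethyl member lies lower in electronic energy and in the zero-point-corrected energy.

How often such an estimate holds was counted on some computed cases of the class; for further cases it may hold less often.

On the same geometries the more reliable ωB97M-V/def2-TZVP gives electronic reaction energies of -58.9 kcal/mol for the cyanomethyl member and -53.0 kcal/mol for the hydrogen member.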